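`CO[B:9](OC)[C@@H:1]1[CH:7]=[CH:8][C:3](C(C)C)=[CH:2]1`

Start with what you can read off the drawing. What sits on the reacting atoms? The boron atom B9 carries two methoxy groups and is bonded to C1, a ring carbon that also bears one hydrogen. The step as drawn: `CO[B:9](OC)[C@@H:1]1[CH:7]=[CH:8][C:3](C(C)C)=[CH:2]1>>CO[B:9](OC)[C@H:7]1[CH:1]=[CH:2][C:3](C(C)C)=[CH:8]1`. As drawn, from left to right, this step is a [1,5]-sigmatropic shift of a boryl group around a cyclopentadiene ring. The two sides of this step are mirror images of one molecule, which a drawing without stereo marks does not show: the step is degenerate. What lies next to C1? On one side you find C7, on the other C2, and each of these bears one hydrogen. C7 is double-bonded to C8, which bears one hydrogen, and C2 is double-bonded to C3, which bears the isopropyl group. C1 is the one saturated carbon of the five-membered ring. Which bonds change? B9-C1 breaks and B9-C7 forms. C7-C8 and C3-C2 each drop to a single bond. The product has its new double bonds at C1-C2 and C8-C3, and C7 now bears B9 and one hydrogen. Counted from the reactant at its lowest located minimum: electronic energies, gas phase, geometries from B3LYP-D3(BJ)/def2-SVP throughout. 12.4 kcal/mol at M06-2X/def2-TZVP, 14.2 kcal/mol at ωB97M-V/def2-TZVP: this step's barrier moves by +1.8 kcal/mol between the two. Of its class 61 steps are computed alike: for them that move has a median of +0.7 kcal/mol, and eight of ten lie between 0.0 kcal/mol and +1.3 kcal/mol: this step lies over the upper end of that span. What carries over to a next step computed alike is the barrier at M06-2X/def2-TZVP plus the class's median, with an allowance of 0.7 kcal/mol, as an estimate of the barrier at ωB97M-V/def2-TZVP: it held in eight of ten or more of these steps. Taken as it is, this step's barrier at M06-2X/def2-TZVP misses the one at ωB97M-V/def2-TZVP by 1.8 kcal/mol; adding the median gives 13.1 kcal/mol and leaves 1.1 kcal/mol: outside the allowance. This step is itself among the 61 steps counted.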